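The forecaster's first thought on seeing the structures went to the substituents, which should set the electronic balance of the step. The step as drawn is `CC(=O)O[C:3]([CH:7]=[CH2:6])=[CH2:2].CCOC(=O)[C:8]#[CH:4]>>CCOC(=O)[C:8]1=[CH:4][CH2:6][CH:7]=[C:3](OC(C)=O)[CH2:2]1`. On the left stands a conjugated chain of four carbons, running C2, C3, C7, C6, with an acetoxy group on C3, beside a triple bond between C8 and C4, with an ester group on C8. On the right C6-C4 and C2-C8 are new bonds, and they close a ring of six atoms. The step drawn here, read from left to right, is a Diels-Alder reaction with an alkyne as the dienophile. Turning an acyl group about its bond to the alkyne carbon can give more than one saddle point, and only one of them is given here, so its barrier is not shown to be the lowest; in a check of twelve reactions of ester and ketone alkynes (b3lyp-d3bj with def2-svp, three starts each, one group turned) two or three were found, the next about as high as the lowest on ten. In the terms used from here on, partner A is `[CH2:6]=[CH:7][C:3](=[CH2:2])OC(C)=O`, which bears C2, C3, C6 and C7, and partner B is `[CH:4]#[C:8]C(=O)OCC`, which bears C4 and C8.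

The forecaster reasoned that the acetoxy group on C3 would push electron density toward the terminus C2 and raise the occupied frontier level of partner A. It reasoned that the ester on C8 would pull density from the triple bond and make C4 the most electron-poor site. The forecaster concluded that this should be a normal pairing of a donor diene with an acceptor dienophile. It judged that an alkyne should be somewhat less reactive than the corresponding alkene. It argued that joining C2 to the ester-bearing carbon should cost something. Its estimate of the barrier was expected to weigh these terms against one another. The forecaster expected an asynchronous transition state. It expected C6-C4 to be noticeably shorter because C4 should be the more electrophilic alkyne carbon. It expected C2-C8 to be the longer bond because C8 would carry the ester and would be less electron-poor. The forecaster concluded that the transition state would be central because both forming bonds would stay long and the ring would be only partly assembled.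

The geometry comes first. The optimised saddle point shows C6-C4 at 2.16 Å at the transition state. The forecast of 2.15 Å for C6-C4 turned out 0.01 Å too short, which counts as a hit. The other new bond appears as C2-C8 at 2.40 Å. The forecast of 2.38 Å for C2-C8 turned out 0.02 Å too short, which counts as a hit. The product end of the path supplies the scale, with C6-C4 at 1.50 Å at the product end of the path and C2-C8 at 1.51 Å.

From lengths the account turns to the bonding itself, where bond orders are Wiberg bond orders in the IAO basis and charges are IAO charges, at B3LYP-D3(BJ)/def2-SVP. Along the chain of partner A the saddle point has C7-C3 with a bond order of 1.28 at the transition state, C6-C7 with a bond order of 1.54 and C3-C2 with a bond order of 1.54. In partner B the alkyne carbons show C4-C8 with a bond order of 2.47. The two forming bonds appear as C6-C4 with a bond order of 0.36 and C2-C8 with a bond order of 0.23. C6-C4 has covered 34% of the way to its product bond order, and C2-C8 has covered 23% of the way to its product bond order. On average the two forming bonds stand at 29% of their change in bond order. The blind forecast that the transition state would be central does not hold: the transition state is early.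

What does it cost to reach this geometry? For the energies that come next, the setting, unless another is named: electronic energy, B3LYP-D3(BJ)/def2-TZVP//B3LYP-D3(BJ)/def2-SVP, the gas phase, with a barrier measured from the separated molecules. The climb can be split into what each partner pays and what the pair recovers. The 15.9 kcal/mol of electronic energy to distort partner A, the 10.7 kcal/mol of electronic energy to distort partner B and the electronic interaction energy of -15.0 kcal/mol between them add up to the barrier of 11.6 kcal/mol in electronic energy above the separated molecules at B3LYP-D3(BJ)/def2-SVP in the gas phase. The electronic distortion energy of partner A at B3LYP-D3(BJ)/def2-SVP in the gas phase, 15.9 kcal/mol, is larger than that of partner B, 10.7 kcal/mol. One check concerns the medium: going from the gas phase to the SMD (solvation model based on density) continuum model of acetonitrile at B3LYP-D3(BJ)/def2-SVP, in electronic energy, moves the barrier, counted from the separated molecules, by 0.2 kcal/mol: the two values count as about the same. Between the two sides of the step the calculation places a -67.2 kcal/mol reaction energy at B3LYP-D3(BJ)/def2-TZVP//B3LYP-D3(BJ)/def2-SVP in the gas phase, in electronic energy, between the separate, relaxed molecules of the two sides. There remains the height of the barrier across the functionals at hand. With the saddle point and the minima on both sides kept as optimised at B3LYP-D3(BJ)/def2-SVP, the barrier in electronic energy above the separated molecules in the gas phase comes to 11.6 kcal/mol at B3LYP-D3(BJ)/def2-SVP, 18.4 kcal/mol at M06-2X/def2-TZVP, 18.4 kcal/mol at ωB97M-V/def2-TZVP, 19.5 kcal/mol at ωB97X-D/def2-TZVP and 15.1 kcal/mol at B3LYP-D3(BJ)/def2-TZVP. The blind forecast of 19.0 kcal/mol for the barrier in electronic energy above the separated molecules at B3LYP-D3(BJ)/def2-TZVP//B3LYP-D3(BJ)/def2-SVP in the gas phase turned out 3.9 kcal/mol too high.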